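Start with what the forecaster had in front of it: the structures, the bonds that change, the level of theory and the medium. It saw no number of the calculation, so it had no energy, no charge and no bond order to lean on. Here is the step as drawn: `[Cl-:4].C[CH2:1][N+:3](C)(C)C>>C[CH2:1][Cl:4].C[N:3](C)C`.

The step drawn here, read from left to right, is a bimolecular nucleophilic substitution at an onium salt by an anion.

Partner A is `[Cl-:4]`, which bears Cl4, and partner B is `C[CH2:1][N+:3](C)(C)C`, which bears C1 and N3. What can you read off the drawing? C1 is the methylene carbon of an ethyl group, and it is bonded to N3, which carries three methyl groups and a formal positive charge. The chloride carries a negative charge. The bond Cl4-C1 forms and the bond C1-N3 breaks, leaving a neutral amine on one side and an ethyl group bonded to chlorine on the other.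

What does a forecaster make of that? It pictured chloride arriving at C1 from the side opposite N3. The forecaster reasoned that the positive nitrogen would act as a strong electron-withdrawing handle and that the neutral amine would leave readily. From the neutral amine and the primary carbon, the forecaster inferred a figure for the barrier. It reasoned that C1-N3 should stretch at the transition state, and that Cl4-C1 should stay fairly long because chloride is large. It thought that the good leaving group should push the transition state toward the reactant side, and that charge passing from a localized anion to a departing neutral should do the same. The forecaster concluded that the transition state would be early.

Now you can open the calculation. Unless something else is named, barriers are counted from the separated molecules and given in electronic energy, in a conductor-like polarizable continuum model of acetonitrile, at ωB97M-V/def2-TZVP//B3LYP-D3(BJ)/ma-def2-SVP (with p functions on hydrogen); the geometries were optimised in that medium too.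

How high is the climb? In the calculation, one set of structures, the saddle point and the minima on both sides as optimised at B3LYP-D3(BJ)/ma-def2-SVP (with p functions on hydrogen), gives a barrier in electronic energy above the separated molecules in a conductor-like polarizable continuum model of acetonitrile of 34.6 kcal/mol at B3LYP-D3(BJ)/ma-def2-SVP (with p functions on hydrogen), 29.6 kcal/mol at B3LYP-D3(BJ)/def2-TZVP, 36.4 kcal/mol at M06-2X/def2-TZVP, 36.4 kcal/mol at ωB97X-D/def2-TZVP and 34.1 kcal/mol at ωB97M-V/def2-TZVP. The blind forecast of 23.0 kcal/mol for the barrier in electronic energy above the separated molecules at ωB97M-V/def2-TZVP//B3LYP-D3(BJ)/ma-def2-SVP (with p functions on hydrogen) in a conductor-like polarizable continuum model of acetonitrile lies 11.1 kcal/mol under the calculated value.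

The path has a single stage. What stands at the far end of it? Next comes a reaction energy of 19.6 kcal/mol between the separate, relaxed molecules of the two sides, in electronic energy at ωB97M-V/def2-TZVP//B3LYP-D3(BJ)/ma-def2-SVP (with p functions on hydrogen) in a conductor-like polarizable continuum model of acetonitrile.

Where does the cost of the climb sit? Take the two partners one by one: the electronic distortion energy of partner A at B3LYP-D3(BJ)/ma-def2-SVP (with p functions on hydrogen) in a conductor-like polarizable continuum model of acetonitrile, 0.0 kcal/mol, is smaller than that of partner B, 50.2 kcal/mol. Next comes an electronic interaction energy of -15.5 kcal/mol between the two distorted partners at the transition state at B3LYP-D3(BJ)/ma-def2-SVP (with p functions on hydrogen) in a conductor-like polarizable continuum model of acetonitrile.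

Which pair of frontier orbitals lies closer in energy? Look at the two possible crossings: the gap from the HOMO of partner B to the LUMO of partner A at B3LYP-D3(BJ)/ma-def2-SVP (with p functions on hydrogen), 11.4 eV, is larger than the gap from the HOMO of partner A to the LUMO of partner B at B3LYP-D3(BJ)/ma-def2-SVP (with p functions on hydrogen), 6.8 eV.

Turn now to the geometry of the transition state. For the forming bond, the path ends with Cl4-C1 measuring 1.84 Å at the product end of the path, and the transition state has Cl4-C1 measuring 2.30 Å at the transition state. The forecast of 2.45 Å for Cl4-C1 is 0.15 Å longer than the calculated value and counts as a hit.

For the breaking bond, the path starts with C1-N3 measuring 1.52 Å at the reactant end of the path, and the transition state has C1-N3 measuring 2.33 Å at the transition state. The forecast of 2.00 Å for C1-N3 is 0.33 Å shorter than the calculated value.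

Two further measures come next. The charges are IAO charges and the bond orders are of Wiberg's kind, in the IAO basis, at B3LYP-D3(BJ)/ma-def2-SVP (with p functions on hydrogen). Follow the atoms along the path. At the reactant end you find Cl4 with a charge of -0.95 e at the reactant end of the path, C1 with a charge of -0.14 e and N3 with a charge of 0.08 e. At the transition state the same three atoms show Cl4 with a charge of -0.61 e at the transition state, C1 with a charge of -0.06 e and N3 with a charge of -0.15 e. Counted by partner, partner A has given up 0.39 e of charge at the transition state, and partner B has taken up 0.39 e of charge at the transition state.

Now the bonds themselves. The saddle point carries Cl4-C1 with a bond order of 0.50 at the transition state and C1-N3 with a bond order of 0.27. Cl4-C1 stands at 53% of its change in bond order, and C1-N3 stands at 71% of its change in bond order. On average the two forming and breaking bonds stand at 62% of their change in bond order, with a synchronicity of 0.85 at the transition state.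

And the look of the transition state? The blind forecast that the transition state would be early does not hold: this is a late transition state.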